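How high is the barrier of this step, and what exactly does "the barrier" mean?

Let us begin with the groups around the reacting atoms in `O=C[C:7]#[N+:2][S-:1].COC(=O)[C:5]#[C:9]c1ccccc1>>COC(=O)[c:5]1[s:1][n:2][c:7](C=O)[c:9]1-c1ccccc1`. On the left, C7 carries the formyl group and is triple-bonded to N2, which carries the formal positive charge. N2 is bonded to S1, which carries the formal negative charge. In the other molecule, C5 carries the ester group and C9 carries the phenyl group, with a triple bond between those two carbons. Two bonds form, C7-C9 and S1-C5. The product on the right is a five-membered ring, and each group stays on its carbon.

The step drawn here, read from left to right, is a 1,3-dipolar cycloaddition of a nitrile sulfide to an alkyne.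

What can be argued from the drawing alone? The forecaster reasoned that the formyl group would draw electron density out of the dipole. It expected the ester group to leave the alkyne poor in electrons as well. The forecaster reasoned that neither partner would then dominate as a donor, so the barrier should be lowered less than a good match would lower it. The forecaster argued that the dipole would still react readily, since its bond to sulfur should be weak and its linear geometry should bend easily. It reasoned that the gas phase would offer no solvent to stabilize the charge-separated dipole. For the overall change, the forecaster reasoned that the step would trade the dipole's weak bonds and a carbon-carbon triple bond for two new sigma bonds and a conjugated ring. It expected the loss of charge separation to add to that gain, and the reaction energy should be negative.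

Now for the height itself, which needs a convention. Energies are given in electronic energy at ωB97M-V/def2-TZVP//B3LYP-D3(BJ)/def2-SVP in the gas phase, unless something else is named, and a barrier is counted from the separated molecules. The calculation finds a barrier of 9.5 kcal/mol in electronic energy above the separated molecules at ωB97M-V/def2-TZVP//B3LYP-D3(BJ)/def2-SVP in the gas phase. The blind forecast of 13.0 kcal/mol for the barrier in electronic energy above the separated molecules at ωB97M-V/def2-TZVP//B3LYP-D3(BJ)/def2-SVP in the gas phase lies 3.5 kcal/mol over the calculated value.

Be patient here, because one saddle point can carry several correct numbers. The same climb, counted differently, comes out as a barrier of 16.0 kcal/mol in electronic energy above the complex of the two partners at ωB97M-V/def2-TZVP//B3LYP-D3(BJ)/def2-SVP in the gas phase.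

Next, keep the geometries and change the method applied to them. The barrier in electronic energy above the separated molecules in the gas phase, always with the saddle point and the minima on both sides as optimised at B3LYP-D3(BJ)/def2-SVP, comes to 5.9 kcal/mol at B3LYP-D3(BJ)/def2-SVP, 9.6 kcal/mol at M06-2X/6-31G(d), 11.4 kcal/mol at M06-2X/def2-TZVP, 7.9 kcal/mol at PBE0-D3(BJ)/def2-TZVP and 9.5 kcal/mol at ωB97M-V/def2-TZVP. Each alternative can also be read against the method that made the geometries. Set against B3LYP-D3(BJ)/def2-SVP, M06-2X/6-31G(d)//B3LYP-D3(BJ)/def2-SVP raises the barrier, counted from the separated molecules, by 3.7 kcal/mol, both in electronic energy in the gas phase. Likewise, set against B3LYP-D3(BJ)/def2-SVP, M06-2X/def2-TZVP//B3LYP-D3(BJ)/def2-SVP raises the barrier, counted from the separated molecules, by 5.5 kcal/mol, both in electronic energy in the gas phase. In the same way, set against B3LYP-D3(BJ)/def2-SVP, PBE0-D3(BJ)/def2-TZVP//B3LYP-D3(BJ)/def2-SVP raises the barrier, counted from the separated molecules, by 2.0 kcal/mol, both in electronic energy in the gas phase.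

The surroundings come next, with two continuum models for each of two solvents. Going from the gas phase to a conductor-like polarizable continuum model of toluene at B3LYP-D3(BJ)/def2-SVP, in electronic energy, raises the barrier, counted from the separated molecules, by 1.3 kcal/mol, and going from the gas phase to the SMD (solvation model based on density) continuum model of toluene at B3LYP-D3(BJ)/def2-SVP, in electronic energy, raises the barrier, counted from the separated molecules, by 3.4 kcal/mol. Likewise, going from the gas phase to a conductor-like polarizable continuum model of acetonitrile at B3LYP-D3(BJ)/def2-SVP, in electronic energy, raises the barrier, counted from the separated molecules, by 2.4 kcal/mol, and going from the gas phase to the SMD (solvation model based on density) continuum model of acetonitrile at B3LYP-D3(BJ)/def2-SVP, in electronic energy, raises the barrier, counted from the separated molecules, by 3.6 kcal/mol.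

Where does the step lead? The step has a reaction energy in electronic energy between the separate, relaxed molecules of the two sides at ωB97M-V/def2-TZVP//B3LYP-D3(BJ)/def2-SVP in the gas phase that comes to -91.7 kcal/mol. The blind forecast of -62.0 kcal/mol for the reaction energy in electronic energy between the separate, relaxed molecules of the two sides at ωB97M-V/def2-TZVP//B3LYP-D3(BJ)/def2-SVP in the gas phase lies 29.7 kcal/mol over the calculated value. The path has a reaction energy in electronic energy between the minima at the two ends of the path at ωB97M-V/def2-TZVP//B3LYP-D3(BJ)/def2-SVP in the gas phase that comes to -85.6 kcal/mol. That path also has a reaction energy in electronic energy between the minima at the two ends of the path at B3LYP-D3(BJ)/def2-SVP in the gas phase that comes to -74.8 kcal/mol.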